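All four paths start from the same two molecules: the diene `Cl/[CH:6]=[CH:1]/[CH:8]=[CH2:5]` and `C[N:3]=[O:4]`. In the diene, C6 carries the chlorine, C5 is the methylene end, and C1 and C8 are the inner carbons. In the other molecule, N3 carries the methyl group and O4 is the terminal atom. What differs is which end of the diene meets which end of the other molecule, and then the shape.

On the ortho paths, `Cl/[CH:6]=[CH:1]/[CH:8]=[CH2:5].C[N:3]=[O:4]>>C[N:3]1[C@H:6](Cl)[CH:1]=[CH:8][CH2:5][O:4]1`, C6-N3 and C5-O4 form. In that product, `C[N:3]1[O:4][CH2:5][CH:8]=[CH:1][C@H:6]1Cl`, the carbon with the chlorine is bonded to N3. On the meta paths, `Cl/[CH:6]=[CH:1]/[CH:8]=[CH2:5].C[N:3]=[O:4]>>C[N:3]1[CH2:5][CH:8]=[CH:1][C@H:6](Cl)[O:4]1`, C5-N3 and C6-O4 form. There the carbon with the chlorine is bonded to O4 and the methylene carbon to N3. The product drawn for exo meta is `CN1CC=C[C@H](Cl)O1`, and for endo meta `CN1CC=C[C@@H](Cl)O1`. These are mirror images, and each path gives both.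

The remaining bond changes run the same way on every path. N3-O4 drops to a single bond. C6-C1 and C8-C5 drop to single bonds, and C1-C8 rises to a double bond. Either way a ring of six atoms closes, with N3 and O4 bonded to each other inside it. Each orientation comes in two shapes, endo and exo. That gives four paths to hold side by side: endo ortho, exo meta, exo ortho, endo meta.

Open questions for later me. How far have the two new bonds come at each transition state? How high is each barrier? Does the split by orientation or the split by shape separate the barriers? And which property of the transition states goes with the barrier?

Definitions before any talk of bond progress. The charges are IAO charges and the bond orders are of Wiberg's kind, in the IAO basis, at B3LYP-D3(BJ)/def2-SVP. The optimised structures have C6-N3 at 1.92 Å and C5-O4 at 2.57 Å at the transition state of the endo ortho path, and C5-N3 at 1.92 Å and C6-O4 at 2.33 Å at the transition state of the exo meta path. The remaining pair of saddle points has C6-N3 at 1.95 Å and C5-O4 at 2.18 Å at the transition state of the exo ortho path, and C5-N3 at 1.94 Å and C6-O4 at 2.61 Å at the transition state of the endo meta path.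

Now the heights. What follows is electronic energy at ωB97M-V/def2-TZVP on geometries from B3LYP-D3(BJ)/def2-SVP in the gas phase wherever nothing else is named, with each barrier counted from the separated molecules. Side by side, in rising order of the barrier in electronic energy above the separated molecules at ωB97M-V/def2-TZVP//B3LYP-D3(BJ)/def2-SVP in the gas phase: the endo meta path, 13.2 kcal/mol, and the endo ortho path, 13.6 kcal/mol, about the same; the exo meta path, 21.4 kcal/mol, and the exo ortho path, 22.0 kcal/mol, about the same. Take the two endo paths on their own: the barrier in electronic energy above the separated molecules at ωB97M-V/def2-TZVP//B3LYP-D3(BJ)/def2-SVP in the gas phase of the endo meta path and that of the endo ortho path lie 0.4 kcal/mol apart, which counts as about the same. The endo meta path and the endo ortho path lie too close to name a winner. Holding the meta orientation fixed, the barrier in electronic energy above the separated molecules at ωB97M-V/def2-TZVP//B3LYP-D3(BJ)/def2-SVP in the gas phase of the exo meta path lies 8.2 kcal/mol above that of the endo meta path. For the whole series I note a range of 8.8 kcal/mol between the lowest and the highest value of the barrier in electronic energy above the separated molecules at ωB97M-V/def2-TZVP//B3LYP-D3(BJ)/def2-SVP in the gas phase in the series.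

Now what sets the transition states apart, one question at a time. Which of the two new bonds has come further? At the transition state of the endo ortho path, C6-N3 is further along than C5-O4, and at the transition state of the endo meta path, C5-N3 is further along than C6-O4. Next, at the transition state of the exo meta path, C5-N3 is further along than C6-O4. Where do these structures stand on the way from the two molecules to the ring? The transition state is early in all four paths.

Now the charge on N3, the nitrogen that carries the methyl group. In rising order of the charge on N3 at the transition state: the exo ortho path, 0.04 e; the exo meta path, 0.07 e; the endo meta path, 0.10 e, and the endo ortho path, 0.10 e, about the same. Does the charge on N3 at the transition state go along with the barrier here? Among the four paths, in every pair that differs in both, the lower barrier in electronic energy above the separated molecules at ωB97M-V/def2-TZVP//B3LYP-D3(BJ)/def2-SVP in the gas phase goes with the more positive charge on N3 at the transition state.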